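Two bonds have to break in `C[C:2]1=[C:4](c2cc(F)cc(F)c2)[O:10][C:1](=[O:7])[C:9]1=[O:3]>>C[C:2]([C:4](c1cc(F)cc(F)c1)=[O:10])=[C:9]=[O:3].[C-:1]#[O+:7]`: O10-C1 and C1-C9, and no new bond forms between atoms that were apart. As drawn, from left to right, this step is a loss of carbon monoxide from a furan-2,3-dione to an alpha-oxoketene.

The reactant is a five-membered ring. Going round it, C1 is joined to O10, O10 to C4, C4 to C2, C2 to C9, and C9 back to C1. C1 carries O7 as a carbonyl oxygen, and C9 carries O3 in the same way. C2 bears the methyl group and C4 bears the aryl ring with its two fluorine atoms. The methyl group and the aryl ring appear on both sides of the arrow, on the same carbons, and neither holds a bond that changes.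

C1 is the one atom common to the two bonds that break, so it leaves the ring with O7 as carbon monoxide. The product draws C1 and O7 with a triple bond between them, with a formal minus charge on C1 and a formal plus charge on O7. What remains of the ring is an open chain of O10, C4, C2, C9 and O3. In that chain O10-C4 rises to a double bond, C2-C4 drops to a single bond and C9-C2 rises to a double bond. The ketone carbonyl of the product is therefore C4 with O10, and the ketene unit runs from C2 through C9 to O3.

The structures leave several questions open. Do O10-C1 and C1-C9 break together, or one after the other? Where on the path does the transition state lie, and which of the two bonds is further along there? How high is the barrier, and what is the energy of the step as a whole?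

What follows is electronic energy at B3LYP-D3(BJ)/def2-SVP in the gas phase wherever nothing else is named, with each barrier counted from the minimum at the reactant end of the path. The bond orders are of Wiberg's kind, in the IAO basis. The atom to watch along the path is C1, with its two ring neighbours O10 and C9. 1% into the stretch of the path in which the bonds change, the electronic energy at B3LYP-D3(BJ)/def2-SVP in the gas phase stands at 7.5 kcal/mol above the minimum at the reactant end of the path; O10-C1 is 1.46 Å long (bond order 0.90), C1-C9 is 1.62 Å long (0.84).

The next thing to look at is the sequence of the two breaks. Along the path O10-C1 changes before C1-C9. In numbers, O10-C1 is half changed at 26% of the stretch of the path in which the bonds change, and C1-C9 is half changed at 43% of that stretch. As for the profile, the path runs in one stage.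

Next comes the transition state. The transition state lies at 54% of the stretch of the path in which the bonds change, and judged by how far the bond changes have come, the transition state is late. At this saddle point, O10-C1 is further along than C1-C9 at the transition state. The path crosses a barrier in electronic energy above the minimum at the reactant end of the path at B3LYP-D3(BJ)/def2-SVP in the gas phase that comes to 35.1 kcal/mol. Beside it stands a barrier in electronic energy above the minimum at the reactant end of the path at ωB97M-V/def2-TZVP//B3LYP-D3(BJ)/def2-SVP in the gas phase that comes to 32.6 kcal/mol.

Past the transition state, the same two ring bonds remain the ones to look at. 76% into the stretch of the path in which the bonds change, the electronic energy at B3LYP-D3(BJ)/def2-SVP in the gas phase stands at 33.4 kcal/mol above the minimum at the reactant end of the path; O10-C1 is 2.33 Å long (bond order 0.11), C1-C9 is 2.43 Å long (0.12). The point at 76% of that stretch is not the path's end: its energy stands 8.6 kcal/mol above the minimum at the product end of the path. The step as a whole comes with a 24.8 kcal/mol reaction energy in electronic energy between the minima at the two ends of the path at B3LYP-D3(BJ)/def2-SVP in the gas phase. On the same geometries the more reliable ωB97M-V/def2-TZVP gives this step a reaction energy of +16.6 kcal/mol.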